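`Cl[C:7]#[CH:5].C[S:2][OH:6]`

Begin with the two partners as drawn. In the alkyne a triple bond joins C7 and C5; C7 carries the chlorine and C5 carries a hydrogen. In the other partner S2 carries a methyl group and is bonded to O6, and O6 carries H6. The reaction is `Cl[C:7]#[CH:5].C[S:2][OH:6]>>C[S@@:2](/[CH:5]=[CH:7]/Cl)=[O:6]`.

As drawn, from left to right, this step is a syn addition of a sulfenic acid to an alkyne over five centres, giving the vinyl sulfoxide.

What must change? Two bonds form and one breaks: C7-H6 and C5-S2 are new, and O6-H6 is lost. The C7-C5 link is drawn triple on the left and double on the right. The sulfur-oxygen bond is drawn single on the left and double on the right. The chlorine stays on C7, the methyl group stays on S2, and C5 keeps its own hydrogen. In the product, S2 is bonded to the methyl group, O6 and C5, and C7 bears the chlorine and the former H6.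

This leaves three questions. How high is the saddle point between these two ends? How far does that height move when the same structures are evaluated at other levels? And where does the step lead in energy?

Take the height of the saddle point. Here the level is ωB97M-V/def2-TZVP//B3LYP-D3(BJ)/def2-SVP in the gas phase, energies are told in electronic energy and a barrier is measured from the separated molecules, save where something else is named. For this step the calculation arrives at a barrier that comes to 14.0 kcal/mol in electronic energy above the separated molecules at ωB97M-V/def2-TZVP//B3LYP-D3(BJ)/def2-SVP in the gas phase.

Does that single figure stand for every level? The structures can stay exactly as they are while only the energy evaluation changes. On the geometries optimised at B3LYP-D3(BJ)/def2-SVP, the saddle point's and those of the minima on both sides, the barrier in electronic energy above the separated molecules in the gas phase comes to 8.0 kcal/mol at B3LYP-D3(BJ)/def2-SVP, 12.5 kcal/mol at B3LYP/6-31G(d), 15.6 kcal/mol at M06-2X/6-311+G(d,p), 6.1 kcal/mol at PBE0-D3(BJ)/def2-SVP and 14.0 kcal/mol at ωB97M-V/def2-TZVP.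

How far, and in which direction, do three of these levels move away from the level that supplied the geometries? For one of them, set against B3LYP-D3(BJ)/def2-SVP, B3LYP/6-31G(d)//B3LYP-D3(BJ)/def2-SVP raises the barrier, counted from the separated molecules, by 4.5 kcal/mol; both barriers are in electronic energy in the gas phase. For another, set against B3LYP-D3(BJ)/def2-SVP, M06-2X/6-311+G(d,p)//B3LYP-D3(BJ)/def2-SVP raises the barrier, counted from the separated molecules, by 7.6 kcal/mol; both barriers are in electronic energy in the gas phase. For a third, set against B3LYP-D3(BJ)/def2-SVP, PBE0-D3(BJ)/def2-SVP//B3LYP-D3(BJ)/def2-SVP lowers the barrier, counted from the separated molecules, by 1.9 kcal/mol; both barriers are in electronic energy in the gas phase.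

That settles the height, and the last question concerns the far end of the path, where the vinyl sulfoxide stands. The path has a -25.9 kcal/mol reaction energy in electronic energy between the minima at the two ends of the path at B3LYP-D3(BJ)/def2-SVP in the gas phase. The step has a -33.3 kcal/mol reaction energy in electronic energy between the minima at the two ends of the path at ωB97M-V/def2-TZVP//B3LYP-D3(BJ)/def2-SVP in the gas phase.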